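How does this step go, bond by bond: `CC(C)(C)O[C:9](/[CH:7]=[CH:5]\[CH:3]=[CH:1]\C)=[C:2]=O>>CC(C)(C)O[C:9]1=[CH:7][CH:5]=[CH:3][C@@H:1](C)[C:2]1=O`?

Start with what the drawing demands. One bond has to form, C2-C1, and it joins the two ends of the chain. As drawn, no bond breaks; the rest is a shift of the double bonds. C2-C9 drops to a single bond, C7-C5 drops to a single bond, and C3-C1 drops to a single bond. C9-C7 rises to a double bond, and C5-C3 rises to a double bond.

The step drawn here, read from left to right, is a six-electron ring closure of a dienylketene to a cyclohexa-2,4-dienone.

Now look at the neighbours of the reacting atoms. C2 is the central carbon of the ketene, bound to oxygen and to C9. C9 carries the tert-butoxy group. C1 carries a methyl group and one hydrogen. The product, `C[C@@H]1C=CC=C(OC(C)(C)C)C1=O`, contains a six-membered ring with a ketone group in it.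

That leaves several open questions. How close are C2 and C1 at the transition state? How far has each bond moved by then? What happens to the charge on the two atoms that meet? How high is the climb, and where does the step end?

Take the distance. The saddle point has a single imaginary frequency of 305i cm-1. The optimised structure there has C2-C1 at 2.32 Å at the transition state, and the finished ring has C2-C1 at 1.54 Å at the product end of the path.

Next, the progress of the bonds. The charges are IAO charges and the bond orders are of Wiberg's kind, in the IAO basis, at B3LYP-D3(BJ)/def2-SVP. The new bond appears as C2-C1 with a bond order of 0.21 at the transition state. C2-C1 has made 19% of its change in bond order. Along the chain, the calculation has C9-C7 with a bond order of 1.22 and C7-C5 with a bond order of 1.59. The next pair along is C5-C3 with a bond order of 1.24 and C3-C1 with a bond order of 1.62. The ketene end shows C2-C9 with a bond order of 1.42. The saddle point is early, and the path runs in one stage.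

What about the charges on the two atoms that meet? The ketene end has C2 with a charge of 0.40 e at the reactant end of the path and C2 with a charge of 0.36 e at the transition state. The methyl-bearing end has C1 with a charge of -0.12 e at the reactant end of the path and C1 with a charge of -0.14 e at the transition state.

Now the energies. The level is ωB97M-V/def2-TZVP//B3LYP-D3(BJ)/def2-SVP in the gas phase and the energies are given in electronic energy, unless something else is named; a barrier is counted from the reactant at its lowest located minimum. The climb comes out as a barrier in electronic energy above the reactant at its lowest located minimum at ωB97M-V/def2-TZVP//B3LYP-D3(BJ)/def2-SVP in the gas phase that comes to 8.1 kcal/mol. The end of the step is given by a reaction energy in electronic energy between the separate, relaxed molecules of the two sides at ωB97M-V/def2-TZVP//B3LYP-D3(BJ)/def2-SVP in the gas phase that comes to -33.2 kcal/mol.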